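The reactant end of the path holds two separate molecules, and the step as drawn is `C[N-:2][N+:9]#[C:1]c1ccccc1.C[C:5]#[C:4]CO>>C[n:2]1[n:9][c:1](-c2ccccc2)[c:5](C)[c:4]1CO`. As drawn, from left to right, this step is a 1,3-dipolar cycloaddition of a nitrile imine to an alkyne. One partner, `C[N-:2][N+:9]#[C:1]c1ccccc1`, is built on a three-atom chain of C1, N9 and N2. C1 carries the phenyl ring and is joined to N9 by a triple bond. N9 bears a formal positive charge. N2 bears a formal negative charge and a methyl group. The other partner, `C[C:5]#[C:4]CO`, has a triple bond between C5 and C4. C5 carries a methyl group, and C4 carries a hydroxymethyl group. C1 and N2 stand at the two ends of the chain, and C5 and C4 are the atoms of the alkyne that meet them. Two bonds form, C1-C5 and N2-C4. The product `C[c:5]1[c:1](-c2ccccc2)[n:9][n:2](C)[c:4]1CO` has a five-membered ring with two nitrogen atoms in it, and one of these nitrogen atoms carries a methyl group. In the drawn product, N9 stands in the ring between N2 and C1, with no new bond of its own. C4 stands in the ring between C5 and N2, and it keeps the hydroxymethyl group. C1-N9 and C5-C4 are drawn as triple bonds in the reactants and as ring bonds in the product.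

The energy profile comes next, and unless something else is named, an energy here is an electronic energy at B3LYP-D3(BJ)/def2-SVP in the gas phase, and a barrier is counted from the complex of the two partners. The bonds are traced through their bond orders, and the charges are IAO charges and the bond orders are of Wiberg's kind, in the IAO basis. The atoms to look at along the path are C1 with C5, and N2 with C4. The point at 3% of the stretch of the path in which the bonds change has an electronic energy at B3LYP-D3(BJ)/def2-SVP in the gas phase of 12.3 kcal/mol above the complex of the two partners, with 2.56 Å for C1-C5 (bond order 0.08), 2.64 Å for N2-C4 (0.07).

How high does the energy climb between the two ends? The calculation gives a barrier of 15.3 kcal/mol at B3LYP-D3(BJ)/def2-SVP in the gas phase, in electronic energy, above the complex of the two partners, and beside it stands a barrier of 16.0 kcal/mol at ωB97M-V/def2-TZVP//B3LYP-D3(BJ)/def2-SVP in the gas phase, in electronic energy, above the complex of the two partners. Where does the transition state lie? The transition state comes at 21% of the stretch of the path in which the bonds change. Is it early or late? Early or late is judged here by the bond orders: on average the two forming bonds have come 17% of their way at the transition state (early under 40%, late over 60%), which makes it early; the place on the way, in per cent of the stretch, is a second measure. The path runs in one stage.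

C1, C5, N2 and C4 are the atoms to look at once more. The point at 99% of the stretch of the path in which the bonds change has an electronic energy at B3LYP-D3(BJ)/def2-SVP in the gas phase of 76.0 kcal/mol below the complex of the two partners, with 1.46 Å for C1-C5 (bond order 1.22), 1.42 Å for N2-C4 (1.16). From the point at 99% of that stretch the energy has 19.4 kcal/mol yet to fall to the minimum at the product end of the path. The whole step has a reaction energy of -95.4 kcal/mol at B3LYP-D3(BJ)/def2-SVP in the gas phase, in electronic energy, between the minima at the two ends of the path.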